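`C[N+:8](=[CH2:7])[N-:4]C(=O)C(F)(F)F.CC[C:9]#[CH:2]>>CC[C:9]1=[CH:2][N:4](C(=O)C(F)(F)F)[N:8](C)[CH2:7]1`

`C[N+:8](=[CH2:7])[N-:4]C(=O)C(F)(F)F.FC(F)(F)[C:9]#[CH:2]>>C[N:8]1[CH2:7][C:9](C(F)(F)F)=[CH:2][N:4]1C(=O)C(F)(F)F`

The two reactions shown share their class: either one, taken from left to right as drawn, is a 1,3-dipolar cycloaddition of an azomethine imine to an alkyne.

Both the ethyl member and the trifluoromethyl member have the same azomethine imine on the left, `C[N+:8](=[CH2:7])[N-:4]C(=O)C(F)(F)F`. In it C7 is a methylene end with a double bond to N8, N8 carries a methyl group and the formal plus charge, and N4, bonded to N8, carries the formal minus charge and a trifluoroacetyl group. Its partner on the left is a terminal alkyne: `CC[C:9]#[CH:2]` in the ethyl member, `FC(F)(F)[C:9]#[CH:2]` in the trifluoromethyl member, each with a triple bond C9-C2 and a hydrogen on C2. Each right-hand side is one molecule, `CC[C:9]1=[CH:2][N:4](C(=O)C(F)(F)F)[N:8](C)[CH2:7]1` for the ethyl member and `C[N:8]1[CH2:7][C:9](C(F)(F)F)=[CH:2][N:4]1C(=O)C(F)(F)F` for the trifluoromethyl member. Its ring has five atoms: N4, N8, C7, C9, C2.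

Bond changes, once for both members: C7-C9 forms and N4-C2 forms. C7-N8 drops to a single bond. C9-C2 is triple on the left and double on the right. No bond between labelled atoms is gone; the formal charges on N4 and N8 are.

The one group that changes is the one on C9: ethyl in the ethyl member, trifluoromethyl in the trifluoromethyl member. On the left it sits directly on C9, an alkyne carbon whose triple bond changes. On the right it sits on that same atom, now a ring carbon carrying the new bond C7-C9 and the double bond to C2. So it stands on one atom of C7-C9 and next to C2, an atom of N4-C2.

Reaction energies are ranked with their signs, the more negative being the lower, and not ranked at 1.0 kcal/mol or less apart; neither the level nor the medium changes: each number is a reaction energy at B3LYP-D3(BJ)/def2-SVP in the gas phase; one definition serves both members: right-hand side less left-hand side, taken between the separate, relaxed molecules of the two sides; neither kind of energy has structures of its own: structures and harmonic frequencies are those of B3LYP-D3(BJ)/def2-SVP; each free energy is that of ideal gases at 1 atm and 298.15 K; where two molecules become one, the free motion of two is traded for vibration in one, and the entropy so lost puts the reaction energy in free energy above the electronic one.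

The ethyl member has a reaction energy of -60.6 kcal/mol in electronic energy, the trifluoromethyl member one of -68.3 kcal/mol: the trifluoromethyl member is lower in reaction energy by 7.7 kcal/mol.

In free energy the reaction energy of the ethyl member is -42.4 kcal/mol and that of the trifluoromethyl member -50.3 kcal/mol: the trifluoromethyl member is lower in reaction energy by 7.9 kcal/mol.

On paper, the trifluoromethyl member's reaction forwards and the ethyl member's backwards add up to an exchange, whose energy is the trifluoromethyl member's reaction energy less the ethyl member's.

The ethyl member's reaction energy shifts by +18.2 kcal/mol between electronic energy and free energy; the trifluoromethyl member's shifts by +18.0 kcal/mol: the difference goes from -7.7 kcal/mol to -7.9 kcal/mol, a change of 0.2 kcal/mol.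

In this class, where 263 pairs of 257 reactions are counted, by size, reaction energies shift by 18.0 kcal/mol in the median and differences change by 0.5 kcal/mol; eight in ten differences change by no more than 1.0 kcal/mol; for the 197 pairs that can be ranked in electronic energy, the ranking in free energy is the same in 194, reversed in none and too close to call in 3; this pair was itself counted for the class.

If a further pair from the class is to be judged, take the difference as it stands in electronic energy and use that value in free energy: eight pairs out of ten stay within 1.0 kcal/mol; in 194 of the 197 ranked pairs the lower member stays the same; a difference changes by 0.5 kcal/mol in the median, a reaction energy on its own shifts by 18.0 kcal/mol: at least twice as much; whether the harmonic treatment is right in itself, these counts do not say.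

This pair's own difference changes by 0.2 kcal/mol between the two settings, within the rule's 1.0 kcal/mol; the ranking is the same both times: the trifluoromethyl member lies lower in electronic energy and in free energy.

How often such an estimate holds was counted on some computed cases of the class; for further cases it may hold less often.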